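Question: how high is the barrier of the step below, and which numbers can be quoted for that one saddle point?

In the reaction `CC(C)(C)/[C:6](=[CH:1]/[C:7](C)=[N:3]/C)[CH3:8]>>CC(C)(C)[C:6](/[CH:1]=[C:7](/C)[NH:3]C)=[CH2:8]`, C6 carries a tert-butyl group and the methyl carbon C8, and it is double-bonded to C1. C1 bears one hydrogen and is joined to C7, which carries a methyl group and is double-bonded to N3. N3 carries a methyl group of its own. The hydrogen H8 is bonded to C8 in the reactant and to N3 in the product. H8-N3 forms and H8-C8 breaks. C8-C6 rises to a double bond and C1-C7 rises to a double bond, while C6-C1 drops to a single bond and C7-N3 drops to a single bond. The step drawn here, read from left to right, is a [1,5] sigmatropic shift of hydrogen from a methyl group, cis to the imine carbon and facing the lone pair of nitrogen, to the nitrogen of a 1-azadiene, giving a dienamine.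

Three questions stay open. How high does the saddle point stand above the reactant? What becomes of that height from one kind of energy to the next? What becomes of it from one level of theory to the next, on the same geometries?

Unless the sentence names something else, read every energy as electronic energy at ωB97M-V/def2-TZVP on geometries from B3LYP-D3(BJ)/def2-SVP in the gas phase and every barrier as measured from the reactant at its lowest located minimum. On that footing the step has a barrier that comes to 26.8 kcal/mol above the reactant at its lowest located minimum, in electronic energy at ωB97M-V/def2-TZVP//B3LYP-D3(BJ)/def2-SVP in the gas phase.

Now the kind of energy, starting from this bare electronic value. The next kind along gives the step a barrier that comes to 24.1 kcal/mol above the reactant at its lowest located minimum, in electronic energy with zero-point energy at ωB97M-V/def2-TZVP//B3LYP-D3(BJ)/def2-SVP in the gas phase. Next in line stands a barrier that comes to 23.5 kcal/mol above the reactant at its lowest located minimum, in enthalpy at ωB97M-V/def2-TZVP//B3LYP-D3(BJ)/def2-SVP in the gas phase. The free energy of activation is the difference in free energy between the transition state and the reactant, the quantity that enters the rate of the step in transition state theory. The calculation then arrives at a barrier that comes to 25.3 kcal/mol above the reactant at its lowest located minimum, in free energy (harmonic, 1 atm) at ωB97M-V/def2-TZVP//B3LYP-D3(BJ)/def2-SVP in the gas phase. Treating the low modes differently leaves the step with a barrier that comes to 25.0 kcal/mol above the reactant at its lowest located minimum, in free energy (low modes after Grimme, 1 atm) at ωB97M-V/def2-TZVP//B3LYP-D3(BJ)/def2-SVP in the gas phase. The standard state is the remaining setting. The harmonic treatment there comes with a barrier that comes to 25.3 kcal/mol above the reactant at its lowest located minimum, in free energy (harmonic, 1 M) at ωB97M-V/def2-TZVP//B3LYP-D3(BJ)/def2-SVP in the gas phase. The other treatment of the low modes comes with a barrier that comes to 25.0 kcal/mol above the reactant at its lowest located minimum, in free energy (low modes after Grimme, 1 M) at ωB97M-V/def2-TZVP//B3LYP-D3(BJ)/def2-SVP in the gas phase.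

Now the level of theory. On the geometries optimised at B3LYP-D3(BJ)/def2-SVP, the saddle point's and those of the minima on both sides, the barrier in electronic energy above the reactant at its lowest located minimum in the gas phase comes to 22.6 kcal/mol at B3LYP-D3(BJ)/def2-SVP, 24.4 kcal/mol at B3LYP-D3(BJ)/def2-TZVP, 26.3 kcal/mol at M06-2X/def2-TZVP, 22.2 kcal/mol at PBE0-D3(BJ)/def2-TZVP and 26.8 kcal/mol at ωB97M-V/def2-TZVP. Set against the geometry's own level, in electronic energy in the gas phase, the change from B3LYP-D3(BJ)/def2-SVP to B3LYP-D3(BJ)/def2-TZVP//B3LYP-D3(BJ)/def2-SVP raises the barrier, counted from the reactant at its lowest located minimum, by 1.8 kcal/mol. For the next functional, in electronic energy in the gas phase, the change from B3LYP-D3(BJ)/def2-SVP to M06-2X/def2-TZVP//B3LYP-D3(BJ)/def2-SVP raises the barrier, counted from the reactant at its lowest located minimum, by 3.7 kcal/mol. For the remaining comparison, in electronic energy in the gas phase, the change from B3LYP-D3(BJ)/def2-SVP to PBE0-D3(BJ)/def2-TZVP//B3LYP-D3(BJ)/def2-SVP moves the barrier, counted from the reactant at its lowest located minimum, by 0.4 kcal/mol: the two values count as about the same.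

The step leads to the product on the right of the reaction. It carries a reaction energy that comes to 0.9 kcal/mol between the minima at the two ends of the path, in electronic energy at B3LYP-D3(BJ)/def2-SVP in the gas phase. It also carries a reaction energy that comes to 1.6 kcal/mol between the minima at the two ends of the path, in electronic energy at ωB97M-V/def2-TZVP//B3LYP-D3(BJ)/def2-SVP in the gas phase.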